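Let us begin with what is on the board, `C[N-:5][N+:4]#[C:6]C(F)(F)F` and `COC(OC)[C:3]#[CH:2]`. In the molecule on the left, N5 carries a methyl group and a formal negative charge. N4 next to it carries a formal positive charge and is joined by a triple bond to C6, which carries a trifluoromethyl group. In the molecule on the right, C2 and C3 share a triple bond; C2 bears a hydrogen, and C3 bears the dimethoxymethyl group.

The two ends of the chain N5, N4, C6 can reach the two carbons of the triple bond, and we see two ways to pair them. We can join C6 to C2 and N5 to C3: `C[N-:5][N+:4]#[C:6]C(F)(F)F.COC(OC)[C:3]#[CH:2]>>COC(OC)[c:3]1[n:5](C)[n:4][c:6](C(F)(F)F)[cH:2]1`. Here C3, with its dimethoxymethyl group, ends up bonded to N5, and we call this the substituted carbon at nitrogen path. Or we can join C6 to C3 and N5 to C2: `C[N-:5][N+:4]#[C:6]C(F)(F)F.COC(OC)[C:3]#[CH:2]>>COC(OC)[c:3]1[c:6](C(F)(F)F)[n:4][n:5](C)[cH:2]1`. There C3 ends up bonded to C6, and we call this the substituted carbon at carbon path. Each path makes two new bonds and closes a five-membered ring with N4 and N5 adjacent.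

Which pairing should we look to from the structures alone? The forecaster reasoned that the dominant frontier-orbital coefficient of the trifluoromethyl-bearing molecule would lie on C6. It reasoned that C6 would seek the alkyne carbon with the larger coefficient, and that this would be the unsubstituted C2. The forecaster thought that the trifluoromethyl group would make its molecule electron-poor, so that the other partner would act as the donor. It judged that the dimethoxymethyl group would be a weak perturbation, and that the occupied orbital of the triple bond would stay concentrated on C2. That union would pair C6 with C2 and N5 with C3. The forecaster expected that the dimethoxymethyl group and the trifluoromethyl group would cost energy as they approached each other across a forming C6-C3, while the methyl on N5 should be the smaller neighbour on the other route. The forecaster expected that the substituted carbon at nitrogen path would have the lower barrier.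

What follows is electronic energy at ωB97M-V/def2-TZVP on geometries from B3LYP-D3(BJ)/def2-SVP in the gas phase, with each barrier counted from the separated molecules, wherever nothing else is named. The blind forecast that the substituted carbon at nitrogen path would have the lower barrier does not hold: the barrier in electronic energy above the separated molecules at ωB97M-V/def2-TZVP//B3LYP-D3(BJ)/def2-SVP in the gas phase on the substituted carbon at carbon path, 5.1 kcal/mol, and that on the substituted carbon at nitrogen path, 4.9 kcal/mol, are about the same.

As a gap between the paths, the barrier in electronic energy above the separated molecules at ωB97M-V/def2-TZVP//B3LYP-D3(BJ)/def2-SVP in the gas phase of the substituted carbon at nitrogen path and that of the substituted carbon at carbon path lie 0.2 kcal/mol apart, which counts as about the same. The substituted carbon at nitrogen path and the substituted carbon at carbon path lie too close to name a winner.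

Now the transition states themselves: bond orders are Wiberg bond orders in the IAO basis and charges are IAO charges, at B3LYP-D3(BJ)/def2-SVP. On both paths the reacting atoms form a ring of five atoms at this point. The transition state is early in both paths. The two paths are about the same in the mean share of their change in bond order that the two forming bonds have made, the charge on C6 and the charge on N5, all at the transition state.

What differs, then? How evenly are the two forming bonds shared out at the saddle point? The synchronicity at the transition state of the substituted carbon at carbon path, 0.95, is larger than that at the transition state of the substituted carbon at nitrogen path, 0.85. Bond by bond, C6-C3 and N5-C2 are about equally far along at the transition state of the substituted carbon at carbon path.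

The alkyne carbons carry their own charges. On the substituted carbon at nitrogen path we read C2 with a charge of -0.21 e at the transition state of the substituted carbon at nitrogen path and C3 with a charge of -0.04 e. On the substituted carbon at carbon path we read C2 with a charge of -0.21 e at the transition state of the substituted carbon at carbon path and C3 with a charge of -0.06 e.

From the transition states we go on to the two products. The reaction energy in electronic energy between the separate, relaxed molecules of the two sides at ωB97M-V/def2-TZVP//B3LYP-D3(BJ)/def2-SVP in the gas phase on the substituted carbon at carbon path, -120.1 kcal/mol, is higher than that on the substituted carbon at nitrogen path, -122.4 kcal/mol.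

We can close the board with one further pair of barriers: the barrier in electronic energy above the separated molecules at B3LYP-D3(BJ)/def2-SVP in the gas phase on the substituted carbon at carbon path, 0.1 kcal/mol, and that on the substituted carbon at nitrogen path, -0.2 kcal/mol, are about the same.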